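Which bonds have to be made and broken in `COC(=O)c1cccc(-[n:4]2[n:8][n:1][c:2](C)[n:6]2)c1>>COC(=O)c1cccc([N-:4][N+:6]#[C:2]C)c1.[N:8]#[N:1]`, and what do two kinds of calculation give for the barrier of this step and for a next step of its class?

As drawn, from left to right, this step is a loss of dinitrogen from a 2,5-disubstituted tetrazole to a nitrile imine.

Two bonds have to break, C2-N1 and N4-N8, and no bond forms between atoms that are apart in the reactant. Both lie in the five-membered ring of `COC(=O)c1cccc(-[n:4]2[n:8][n:1][c:2](C)[n:6]2)c1`, which holds four nitrogen atoms and one carbon atom. Going round that ring, N4 is joined to N8, N8 to N1, N1 to C2, C2 to N6, and N6 to N4. C2 is the ring's one carbon atom and bears a methyl group. N4 bears a benzene ring, and that benzene ring carries a methyl ester group in the meta position to N4. N8, N1 and N6 bear no substituent. The reactant as drawn has no formal charge on any atom. No hydrogen atom moves in this step, and none of the bonds within the ester group, the methyl group or the benzene ring changes.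

With the two ring bonds broken, the ring is gone and two molecules stand in its place. N8 and N1 leave as `N#N`, joined by a triple bond. The other product, `C[C:2]#[N+:6][N-:4]c1cccc(C(=O)OC)c1`, is an open chain in which C2 keeps its methyl group and is triply bonded to N6. N6 carries a formal positive charge, and N4, still bearing the benzene ring, carries a formal negative charge.

Gas phase, electronic energies, barriers from the minimum at the reactant end of the path; the geometries come from B3LYP-D3(BJ)/def2-SVP.

-3.4 kcal/mol: by so much this step's barrier moves from B3LYP-D3(BJ)/def2-SVP, 38.3 kcal/mol, to B3LYP-D3(BJ)/def2-TZVP, 34.9 kcal/mol.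

The class's own record, 55 steps computed alike: a median move of -3.4 kcal/mol, eight of ten from -3.7 kcal/mol to -3.3 kcal/mol: this step lies inside that span.

A next step of this class computed alike: its barrier at B3LYP-D3(BJ)/def2-SVP plus the class's median, give or take 0.3 kcal/mol, is what to expect at B3LYP-D3(BJ)/def2-TZVP: it held in eight of ten or more of these steps.

For this step too the sum came within the allowance: 34.9 kcal/mol, 0.0 kcal/mol from its barrier at B3LYP-D3(BJ)/def2-TZVP; without the median added the miss is 3.4 kcal/mol; this step is itself among the 55 steps counted.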